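`FC(F)(F)C[C:2]1([F:7])[N:9]=[N:8]1>>FC(F)(F)C[C:2][F:7].[N:9]#[N:8]`

`N#CC[C:2]1([F:7])[N:9]=[N:8]1>>N#CC[C:2][F:7].[N:9]#[N:8]`

Taken from left to right as drawn, each of the two reactions is a loss of dinitrogen from a diazirine to a carbene.

The single change between the two structures is one group: the trifluoromethyl member carries a trifluoromethyl group where the cyano member carries a cyano group. On the left-hand side of each reaction stands one molecule, a three-membered ring of C2, N8 and N9, with F7 and a methylene carbon on C2. On the right-hand side stand two molecules: dinitrogen, made up of N8 and N9, and a carbene in which C2 bears F7 and the methylene carbon. In both reactions the bonds C2-N9 and C2-N8 are gone, and the ring with them. The right-hand side has a triple bond between N9 and N8 where the left-hand side has a double bond. The changed group stands on the methylene carbon on each side, further off from the atoms whose bonds change: that carbon lies between the group and C2.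

What is compared throughout is the electronic reaction energy at B3LYP-D3(BJ)/def2-SVP; the four numbers rest on the structures optimised in the gas phase; reaction energies are ranked with their signs, the more negative being the lower, and not ranked at 1.0 kcal/mol or less apart; either member's reaction energy is a difference between the separate, relaxed molecules of the two sides: right-hand side less left-hand side.

For the reaction energy in the gas phase the calculation returns 14.2 kcal/mol for the trifluoromethyl member and 12.1 kcal/mol for the cyano member; the difference comes to 2.1 kcal/mol, and the lower value belongs to the cyano member.

Taken in a conductor-like polarizable continuum model of toluene, the reaction energy is 13.4 kcal/mol in the trifluoromethyl member's case and 11.2 kcal/mol in the cyano member's; the cyano member's reaction energy is the lower of the two, by 2.2 kcal/mol.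

Run the cyano member's reaction forwards and the trifluoromethyl member's backwards, on paper: the energy of that exchange is the cyano member's reaction energy less the trifluoromethyl member's.

Between the gas phase and the conductor-like model of toluene the shifts in reaction energy are -0.8 kcal/mol for the trifluoromethyl member, -0.9 kcal/mol for the cyano member; the difference was -2.1 kcal/mol and becomes -2.2 kcal/mol: a change of 0.1 kcal/mol.

Within the class (75 counted pairs from 57 reactions), the median sizes are 0.9 kcal/mol for the shift of a reaction energy and 0.1 kcal/mol for the change of a difference; in eight pairs out of ten the change stays at 0.3 kcal/mol or less; a lower member is named in the gas phase in 55 pairs; in the conductor-like model of toluene that member stays lower in 54, gives way in none, and the call is too close in 1; the pairs counted for the class include this pair.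

In the case of one more pair from this class, take the difference in the conductor-like model of toluene to be its value in the gas phase: within 0.3 kcal/mol of that value eight times out of ten; of the 55 ranked pairs the ranking survives in 54; one reaction energy alone shifts by 0.9 kcal/mol in the median, at least double the 0.1 kcal/mol of a difference; whether the continuum model is right in itself, these counts do not say.

The rule, applied to this pair, misses by 0.1 kcal/mol, within the 0.3 kcal/mol allowed; the ranking is the same both times: the cyano member lies lower in the gas phase and in the conductor-like model of toluene.

How often such an estimate holds was counted on some computed cases of the class; for further cases it may hold less often.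

With the geometries unchanged, a better level, ωB97M-V/def2-TZVP, gives gas-phase reaction energies of +7.4 kcal/mol for the trifluoromethyl member and +5.9 kcal/mol for the cyano member.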